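Which bonds have to be made and broken, and between which named atoms, in `[BH3-:8][NH3+:9].C[C:3](C)=[N:5]CC#N>>[BH2:8][NH2:9].C[CH:3](C)[NH:5]CC#N`?

The step drawn here, read from left to right, is a transfer of two hydrogens from an amine borane to an imine.

Two bonds are new on the product side, H9-N5 and H8-C3. Two are gone, H9-N9 and B8-H8. C3-N5 drops to a single bond.

What are the molecules on the left? The amine borane has three hydrogens on B8, which bears a formal negative charge, and three on N9, which bears a formal positive charge. The imine has two methyl groups on C3, and N5 carries a methylene group that bears the cyano group.

What are the molecules on the right? One is a neutral molecule with two hydrogens on B8 and two on N9, and neither atom bears a formal charge. The other is an amine: C3 carries the former H8 and the two methyl groups, and N5 carries the former H9.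

One set of geometries, optimised at B3LYP-D3(BJ)/def2-SVP, serves both levels; a reaction energy is the difference between the separate, relaxed molecules of the two sides; all energies are electronic energies in the gas phase. The reaction energy of this step is -29.6 kcal/mol at M06-2X/def2-TZVP, -28.5 kcal/mol at ωB97M-V/def2-TZVP, a shift of +1.1 kcal/mol. For this class (127 counted steps), the shift has a median of +1.2 kcal/mol, eight of ten from +0.8 kcal/mol to +1.6 kcal/mol; among those counted, this step lies inside that span. On a further step of the class, the reaction energy at ωB97M-V/def2-TZVP is estimated as the one at M06-2X/def2-TZVP plus 1.2 kcal/mol, with a margin of 0.4 kcal/mol, as far as that span reaches from the median; the margin tells how well the one level can stand in for the other in this class, not how accurate either is. Applied to this step, the rule turns -29.6 kcal/mol into -28.4 kcal/mol (plus 1.2 kcal/mol); the value computed at ωB97M-V/def2-TZVP is -28.5 kcal/mol; 0.1 kcal/mol apart, inside the margin.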